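`N#C[C:6]#[N+:9][O-:7].O=[N+]([O-])/[CH:1]=[CH:4]/C(F)(F)F>>N#C[C:6]1=[N:9][O:7][C@@H:1]([N+](=O)[O-])[C@@H:4]1C(F)(F)F`

`N#C[C:6]#[N+:9][O-:7].CC(C)/[CH:4]=[CH:1]/[N+](=O)[O-]>>CC(C)[C@H:4]1[C:6](C#N)=[N:9][O:7][C@@H:1]1[N+](=O)[O-]`

The pair shown is made of two reactions of a single class: each time, from left to right as drawn, a 1,3-dipolar cycloaddition of a nitrile oxide to an alkene.

The single change between the two: the trifluoromethyl member has a trifluoromethyl group where the isopropyl member has an isopropyl group. On the left-hand side of each reaction stand two molecules: the nitrile oxide, with C6 triple-bonded to N9, N9 bonded to O7, and a cyano group on C6; and an alkene, with C1 double-bonded to C4 and a nitro group on C1. On the right-hand side stands one molecule, with a ring of five atoms running C6, N9, O7, C1, C4. The bonds new on the right-hand side are C6-C4 and O7-C1. C4-C1 drops to a single bond. C6-N9 is a double bond on the right-hand side, where it was triple. The formal charges on N9 and O7 are gone. The changed group is bonded directly to C4 on both sides: in the alkene it sits on a doubly bonded carbon, and in the ring on the carbon that carries the new bond to C6. That places it on an atom whose bonds change.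

A reaction energy is, for both members, the difference between the separate, relaxed molecules of the two sides, left-hand side subtracted from right-hand side; the same structures, those optimised at B3LYP-D3(BJ)/def2-SVP, are used at both levels; a difference of 1.0 kcal/mol or less is too close to call; above that, the lower reaction energy is the more negative or less positive one; the reaction energies compared are electronic ones, for the gas phase.

At B3LYP-D3(BJ)/def2-SVP, -39.9 kcal/mol is computed as the reaction energy of the trifluoromethyl member, -40.3 kcal/mol as that of the isopropyl member: a difference of 0.4 kcal/mol, too close to call.

Taken at ωB97M-V/def2-TZVP, the reaction energy is -49.4 kcal/mol in the trifluoromethyl member's case and -51.1 kcal/mol in the isopropyl member's; the difference comes to 1.7 kcal/mol, and the lower value belongs to the isopropyl member.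

The isopropyl member's reaction energy less the trifluoromethyl member's equals the energy of an exchange on paper, in which the isopropyl member's reaction runs forwards and the trifluoromethyl member's backwards.

The trifluoromethyl member's reaction energy shifts by -9.5 kcal/mol between B3LYP-D3(BJ)/def2-SVP and ωB97M-V/def2-TZVP; the isopropyl member's shifts by -10.8 kcal/mol; the difference between the two changes by 1.3 kcal/mol, from -0.4 kcal/mol to -1.7 kcal/mol.

The count for this class covers 935 pairs built from 1,017 reactions: 0.5 kcal/mol is the median size of a difference's change, 7.1 kcal/mol that of a reaction energy's shift; in eight pairs out of ten the change is 1.1 kcal/mol or less; a lower member is named at B3LYP-D3(BJ)/def2-SVP in 676 pairs; at ωB97M-V/def2-TZVP that member stays lower in 588, gives way in none, and the call is too close in 88; the pairs counted for the class include this pair.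

If a further pair from the class is to be judged, take the difference at ωB97M-V/def2-TZVP to be its value at B3LYP-D3(BJ)/def2-SVP: within 1.1 kcal/mol of that value eight times out of ten; in 588 of the 676 ranked pairs the lower member stays the same; single reaction energies are shifted at least twice as much, 7.1 kcal/mol against 0.5 kcal/mol in the median; the 1.1 kcal/mol reflects how the differences scatter, not how accurate either level is.

Carried over unchanged, this pair's difference would be off by 1.3 kcal/mol, outside the 1.1 kcal/mol allowed; at B3LYP-D3(BJ)/def2-SVP no lower member can be named, while at ωB97M-V/def2-TZVP the isopropyl member lies lower.

How often such an estimate holds was counted on some computed cases of the class; for further cases it may hold less often.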